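On first seeing the structures, the forecaster thought of a methyl group handed from one nitrogen to the other inside a single small molecule. Let us put the reactant on the board, `C[N:5](C)[C:6](C)(C)[NH:9][CH3:7]`, and beside it the two products, `C[C:6](C)=[NH:9]` and `C[N:5](C)[CH3:7]`. We read the bonding off the drawing. C6 carries two methyl groups and both nitrogens, N5 with its two methyl groups and N9 with one hydrogen and the methyl carbon C7. Between reactant and products C7-N5 forms, C7-N9 breaks and N5-C6 breaks, while C6-N9 rises to a double bond. The four reacting atoms, N5, C6, N9 and C7, make a ring of four at the transition state.

Now the forecaster's reasoning. The forecaster pictured the methyl carbon sitting between two nitrogens that the small ring would keep at a narrow angle. It reasoned that both partial bonds to that carbon should therefore be long. The forecaster argued that no charged intermediate would be available to ease the exchange in the gas phase. It thought that the lone pair on N9 would get only slight help from the two methyl groups on C6. From these points the forecaster concluded that the barrier should be very high, of the kind it expected for a four-centre alkyl shift between heteroatoms.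

On the position, the forecaster judged that the trade of bonds should come out close to thermoneutral. It assumed that the bonds would reorganise synchronously, so that the transition state should be central. Both breaking bonds were expected to be stretched beyond their normal lengths. The forecaster expected C7-N9 to be the somewhat longer of the two.

We turn to the geometry of the saddle point. The calculation gives 2.05 Å for C7-N5 and 2.27 Å for C7-N9 and 1.56 Å for N5-C6 at the transition state. To speak of how much bonding is left we need a convention, and here the charges are IAO charges and the bond orders are of Wiberg's kind, in the IAO basis, at B3LYP-D3(BJ)/def2-SVP on the data set's geometries. For the two bonds to the methyl carbon the calculation gives C7-N5 with a bond order of 0.45 at the transition state and C7-N9 with a bond order of 0.47. On the two breaking bonds: the bond order of N5-C6 at the transition state, 0.83, is larger than that of C7-N9, 0.47. On how far each has changed: C7-N9 has made 54% of its change in bond order at the transition state, and N5-C6 has made 13% of its change in bond order. For the new bond, C7-N5 has made 44% of its change in bond order. The forecaster's guess that the bonds would reorganise synchronously does not hold: N5-C6 lags well behind both bonds to C7. Over the whole set, on average the three forming and breaking bonds stand at 37% of their change in bond order. The charges at the two nitrogens come out as a charge of -0.64 e on N9 and a charge of -0.11 e on N5.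

Next we ask how high this saddle point stands. As a convention for the board, energies are given in electronic energy at B3LYP-D3/TZVP in the gas phase, unless something else is named, and a barrier is counted from the reactant as the data set optimised it on its own. The RGD1 data set gives the energies, at B3LYP-D3/TZVP; ours, on the set's geometries, are the bond orders and charges, at B3LYP-D3(BJ)/def2-SVP; the set assigned the saddle point to this reaction with a trained classifier, and it reports no path followed from it at a DFT level. For the forward direction the calculation gives a barrier in electronic energy at B3LYP-D3/TZVP in the gas phase (above the reactant as the data set optimised it on its own) that comes to 81.2 kcal/mol. For the balance of the two sides it gives a reaction energy in electronic energy at B3LYP-D3/TZVP in the gas phase (between the molecules of the two sides, each as the data set optimised it on its own) that comes to 5.1 kcal/mol. For the way back it gives a reverse barrier of 76.1 kcal/mol in electronic energy at B3LYP-D3/TZVP in the gas phase (above the separate products, each as the data set optimised it on its own).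

Now we go through the items one by one. On the barrier: the blind forecast of 58.0 kcal/mol for the barrier in electronic energy at B3LYP-D3/TZVP in the gas phase (above the reactant as the data set optimised it on its own) lies 23.2 kcal/mol under the calculated value. On the position of the saddle point: the blind forecast that the transition state would be central does not hold: the saddle point is early. On the bond from the methyl carbon to N9: the blind forecast of 2.05 Å for C7-N9 at the transition state is 0.22 Å shorter than the calculated value. On the bond from N5 to the quaternary carbon: the forecast of 2.00 Å for N5-C6 is 0.44 Å longer than the calculated value.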